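Start with me at the reactant end of the path, where every bond stands as drawn. Here is the whole step: `COC(=O)C[Se:1]C.C1CC1[C:4](=[O:2])[O:9][OH:6]>>COC(=O)C[Se@@:1](C)=[O:6].C1CC1[C:4]([OH:2])=[O:9]`. The step drawn here, read from left to right, is an oxidation of a selenide to the selenoxide by a peracid.

Read the left-hand side with care, and you will see what has to happen. On one partner, Se1 carries a methyl group and a methylene group, and that methylene group leads on to the methyl ester. On the other, a three-membered carbon ring is attached to C4. C4 is double-bonded to O2 and single-bonded to O9, O9 is joined to O6, and O6 holds H6. Now compare the right-hand side. O6 stands on Se1, the former H6 stands on O2, and O9 is the doubly bonded oxygen of the acid. So two bonds form, Se1-O6 and H6-O2, and two break, O6-O9 and O6-H6. In the drawing, C4-O2 drops to a single bond and O9-C4 rises to a double bond. Notice that O6 stands in three of the four forming and breaking bonds, and H6 in two.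

Two conventions before we walk along the path. Unless something else is named, an energy here is an electronic energy at B3LYP-D3(BJ)/def2-SVP in the gas phase and a barrier is counted from the complex of the two partners. Bond orders are Wiberg bond orders in the IAO basis.

Keep your eye on Se1 and O6, and on O6-O9. At 2% of the stretch of the path in which the bonds change, the electronic energy at B3LYP-D3(BJ)/def2-SVP in the gas phase is 7.6 kcal/mol above the complex of the two partners, with Se1-O6 at 2.59 Å (bond order 0.11), H6-O2 at 1.80 Å (0.08), O6-H6 at 0.99 Å (0.76), O6-O9 at 1.49 Å (0.87).

Where does the transition state lie? The transition state is reached at 32% of the stretch of the path in which the bonds change. How high is it? The calculation gives a barrier of 11.2 kcal/mol at B3LYP-D3(BJ)/def2-SVP in the gas phase, in electronic energy, above the complex of the two partners. Right beside it stands a barrier of 20.5 kcal/mol at ωB97M-V/def2-TZVP//B3LYP-D3(BJ)/def2-SVP in the gas phase, in electronic energy, above the complex of the two partners.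

Is this transition state early or late? Early or late is judged here by the bond orders: on average the four forming and breaking bonds have come 23% of their way at the transition state (early under 40%, late over 60%), which makes it early; the place on the way, in per cent of the stretch, is a second measure. Which has come further there, O6-O9 or O6-H6? At the transition state, O6-O9 is further along than O6-H6. And Se1-O6 against O6-H6? Se1-O6 is further along than O6-H6 at the transition state.

Do the bonds change together or one after the other? Along the path O6-O9 changes before O6-H6, and along the path H6-O2 lags behind Se1-O6. Now watch H6 on its own: along the path H6-O2 and O6-H6 change together. Note too that along the path the bonds change in one stage.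

Go on along the path and look at H6 with its two oxygens, O6 and O2. At 76% of the stretch of the path in which the bonds change, the electronic energy at B3LYP-D3(BJ)/def2-SVP in the gas phase is 3.7 kcal/mol above the complex of the two partners, with Se1-O6 at 1.87 Å (bond order 0.84), H6-O2 at 1.58 Å (0.21), O6-H6 at 1.06 Å (0.64), O6-O9 at 2.24 Å (0.13).

Mind you, the point at 76% of that stretch is not the path's end: its energy stands 40.8 kcal/mol above the minimum at the product end of the path. For the step the calculation gives a -37.1 kcal/mol reaction energy at B3LYP-D3(BJ)/def2-SVP in the gas phase, in electronic energy, between the minima at the two ends of the path.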